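Student: When the five-membered ring of `O=c1[nH]cco1` contracts to `O=C[C@H]1NC1=O`, which bond goes, which one comes, and how high is the hill?

Let us begin with what the drawing shows. The labelled reaction is `O=[c:9]1[nH][cH:6][cH:4][o:3]1>>O=[C:9]1N[C@@H:6]1[CH:4]=[O:3]`. C9 is a ring carbon that carries an oxygen outside the ring and sits between the ring nitrogen and the ring oxygen O3. On the other side of that nitrogen stands C6, which is joined to C4 by the double bond of the ring, and C4 in turn is bonded to O3. In the product C9, the nitrogen and C6 make up a three-membered ring, and C4 hangs off C6 as a formyl group that has kept O3. So two bonds are exchanged: C9-O3 breaks and C9-C6 forms. Alongside these, C4-O3 rises to a double bond and C4-C6 drops to a single bond. The four reacting atoms C9, O3, C4 and C6 form a ring of four atoms in the transition state.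

What would one expect from the structures alone? The forecaster reasoned that a delocalized five-membered ring would be traded for a much less comfortable small ring. It reasoned that the old carbon-oxygen bond would have to be paid for while the new carbon-carbon bond was still weak, so the barrier should lie above that of ordinary rearrangements. The forecaster judged the step to be strongly uphill, and it therefore expected a late transition state. On the sequence, the forecaster thought that the electrons building the aldehyde carbonyl would push C9 and O3 apart while C9 was still swinging toward C6. The forecaster pictured no intermediate and expected a single event through one transition state.

Now we walk the path. Two conventions are needed. On the energies: energies are given in electronic energy at B3LYP-D3(BJ)/def2-SVP in the gas phase, unless something else is named, and a barrier is counted from the minimum at the reactant end of the path. On the bonds: by bond order is meant the Wiberg bond order in the IAO basis.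

Look at C9 and its two partners at the start of the stretch: at 3% of the stretch of the path in which the bonds change the electronic energy at B3LYP-D3(BJ)/def2-SVP in the gas phase is 25.1 kcal/mol above the minimum at the reactant end of the path, with C9-C6 at 2.23 Å (bond order 0.01), C9-O3 at 1.53 Å (0.85).

Next, keep your eye on the same two distances and go to the far end, where the small ring is in place: at 100% of that stretch the energy is 48.5 kcal/mol, with C9-C6 at 1.59 Å (bond order 0.76), C9-O3 at 2.67 Å (0.03).

Between these two points lies the top. For the climb the calculation gives a barrier of 61.9 kcal/mol in electronic energy above the minimum at the reactant end of the path at B3LYP-D3(BJ)/def2-SVP in the gas phase. With the second functional on the same geometries it gives a barrier of 63.0 kcal/mol in electronic energy above the minimum at the reactant end of the path at ωB97M-V/def2-TZVP//B3LYP-D3(BJ)/def2-SVP in the gas phase. On the height: the blind forecast of 70.0 kcal/mol for the barrier in electronic energy above the minimum at the reactant end of the path at B3LYP-D3(BJ)/def2-SVP in the gas phase came out 8.1 kcal/mol too high.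

Where on the stretch does the top sit? The calculation finds that the transition state lies at 56% of the stretch of the path in which the bonds change. On the position: the blind forecast that the transition state would be late does not hold: judged by how far the bond changes have come, the transition state is central.

Do the two bonds change together or one after the other? The calculation finds that C9-O3 is half changed at 24% of the stretch of the path in which the bonds change, and that C9-C6 is half changed at 79% of that stretch. On the sequence: the blind forecast that C9-O3 would change before C9-C6 along the path holds: along the path C9-O3 changes before C9-C6.

Finally, is there any pause on the way? On the shape of the path: the forecast that the path would run in one stage holds: along the path the bonds change in one stage.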